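Bonds to track in `COC(OC)[S@@:3](=O)[O:9][CH2:5][C:6](C)=[CH2:2]>>COC(OC)[S:3](=O)([CH2:2][C:6](C)=[CH2:5])=[O:9]`: C2-S3 has to form and C5-O9 has to break. The step drawn here, read from left to right, is a [2,3] rearrangement of an allyl sulfinate to an allyl sulfone. On the left, S3 carries the dimethoxymethyl carbon, one doubly bonded oxygen and O9, and O9 links it to the methylene carbon C5. C5 sits on C6, which also bears a methyl group and a double bond to the methylene end C2. On the right, S3 has four neighbours: two doubly bonded oxygens, the dimethoxymethyl carbon and C2. In the drawing, C2-C6 drops to a single bond, C6-C5 rises to a double bond and O9-S3 rises to a double bond. The reacting atoms S3, O9, C5, C6 and C2 form a ring of five atoms at the transition state.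

That makes one saddle point, and these are my questions for it. How high is it? How far does its number move with the kind of energy? From where is it counted? Where does the step end?

Energies are given in electronic energy at ωB97M-V/def2-TZVP//B3LYP-D3(BJ)/def2-SVP in the gas phase and a barrier is counted from the reactant at its lowest located minimum, unless something else is named. Start with the bare electronic energy: the calculation finds a barrier that comes to 34.9 kcal/mol above the reactant at its lowest located minimum, in electronic energy at ωB97M-V/def2-TZVP//B3LYP-D3(BJ)/def2-SVP in the gas phase.

Next comes the vibrational correction. Zero-point energy is the vibrational energy that a molecule keeps even in its ground vibrational state. Including it leaves a barrier that comes to 33.5 kcal/mol above the reactant at its lowest located minimum, in electronic energy with zero-point energy at ωB97M-V/def2-TZVP//B3LYP-D3(BJ)/def2-SVP in the gas phase. Moving on to enthalpy, the step shows a barrier that comes to 33.2 kcal/mol above the reactant at its lowest located minimum, in enthalpy at ωB97M-V/def2-TZVP//B3LYP-D3(BJ)/def2-SVP in the gas phase. Free energy is the next kind, with a barrier that comes to 34.4 kcal/mol above the reactant at its lowest located minimum, in free energy (harmonic, 1 atm) at ωB97M-V/def2-TZVP//B3LYP-D3(BJ)/def2-SVP in the gas phase. Treating the low modes after Grimme gives a barrier that comes to 33.9 kcal/mol above the reactant at its lowest located minimum, in free energy (low modes after Grimme, 1 atm) at ωB97M-V/def2-TZVP//B3LYP-D3(BJ)/def2-SVP in the gas phase. Changing the standard state, the harmonic treatment gives a barrier that comes to 34.4 kcal/mol above the reactant at its lowest located minimum, in free energy (harmonic, 1 M) at ωB97M-V/def2-TZVP//B3LYP-D3(BJ)/def2-SVP in the gas phase, and the Grimme treatment gives a barrier that comes to 33.9 kcal/mol above the reactant at its lowest located minimum, in free energy (low modes after Grimme, 1 M) at ωB97M-V/def2-TZVP//B3LYP-D3(BJ)/def2-SVP in the gas phase.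

Now the zero. Every value so far uses the zero named at the top of these notes. The minimum at the reactant end of the path is a starting point of its own, and the calculation has a barrier that comes to 34.9 kcal/mol above the minimum at the reactant end of the path, in electronic energy at ωB97M-V/def2-TZVP//B3LYP-D3(BJ)/def2-SVP in the gas phase.

Where does the step lead? The step has a -10.8 kcal/mol reaction energy between the minima at the two ends of the path, in electronic energy at ωB97M-V/def2-TZVP//B3LYP-D3(BJ)/def2-SVP in the gas phase. The path also has a 2.2 kcal/mol reaction energy between the minima at the two ends of the path, in electronic energy at B3LYP-D3(BJ)/def2-SVP in the gas phase.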